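A: Read the labelled reaction `O=[C:9]1[NH:2][CH2:8][CH2:7][NH:5]1>>[H]/[N:2]=[CH:8]/[CH3:7].O=[C:9]=[NH:5]`. Three bonds break: C8-H8, C9-N2 and C7-N5. One bond forms: C7-H8.

B: The reactant `O=[C:9]1[NH:2][CH2:8][CH2:7][NH:5]1` is a five-membered ring with a carbonyl carbon, C9, between two nitrogen atoms, N2 and N5. C8 and C7 are the two ring methylene carbons. What remains of the ring in the products?

A: Nothing. N2, C8 and C7 belong to the imine `[H]/[N:2]=[CH:8]/[CH3:7]`, and C9 and N5 belong to `[NH:5]=[C:9]=O`. H8 sits on C8 in the reactant and on the neighbouring C7 in the product. N2-C8 rises to a double bond, and so does C9-N5.

B: Counting H8 with the five ring atoms, the reacting atoms form a ring of six at the saddle point. Where does H8 stand between its two carbons there?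

A: In the calculated geometry C7-H8 at the transition state, 1.42 Å, and C8-H8, 1.40 Å, are about the same. For reference, the calculation gives C8-H8 at 1.10 Å in the reactant as the data set optimised it.

B: And the two ring bonds to nitrogen that break? How do they compare?

A: The calculation gives C9-N2 at 1.40 Å and C7-N5 at 1.46 Å. At the saddle point C7-N5 at the transition state, 2.20 Å, is longer than C9-N2, 1.59 Å.

B: Lengths of unlike bonds are hard to weigh against each other. What do the bond orders say?

A: A word on definitions: the bond orders are of Wiberg's kind, in the IAO basis and the charges are IAO charges, at B3LYP-D3(BJ)/def2-SVP on the data set's geometries. On that scale, C7-N5 has made 72% of its change in bond order at the transition state, and C9-N2 has made 32% of its change in bond order.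

B: And the hydrogen?

A: The calculation finds that C8-H8 has made 56% of its change in bond order, and C7-H8 has made 42% of its change in bond order.

B: Which of the breaking bonds stands out, then?

A: By the calculation, at the transition state, C7-N5 is further along than C9-N2, and at the transition state, C7-N5 is further along than C8-H8.

B: With C7-N5 stretched like that, where does the charge sit?

A: On nitrogen the calculation gives a charge of -0.38 e on N5 in the reactant as the data set optimised it and a charge of -0.60 e on N5 at the transition state. On carbon it gives a charge of -0.17 e on C7.

B: Do the two bonds that gain double-bond character show it at the saddle point?

A: The calculation gives a bond order of 1.33 for N2-C8 and a bond order of 1.51 for C9-N5.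

B: Does the whole picture look like reactant or like product?

A: On average the four forming and breaking bonds have made 50% of their change in bond order on average at the transition state, and the saddle point is central.

B: Now the energies. By which convention?

A: For everything below, unless something else is named, an energy here is an electronic energy with zero-point energy at B97-D3/def2-mSVP in the gas phase, and a barrier is counted from the reactant as the data set optimised it. The energies at B97-D3/def2-mSVP are those of the data set of Grambow, Pattanaik and Green; the set checked that the motion of the imaginary mode fits the bonds that change and reports no path followed down from the saddle point; bond orders, charges and any energy named at B3LYP-D3(BJ)/def2-SVP are ours, on the data set's geometries.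

B: How high is the barrier?

A: The calculation gives a barrier of 81.4 kcal/mol in electronic energy with zero-point energy at B97-D3/def2-mSVP in the gas phase (above the reactant as the data set optimised it).

B: How do the two sides compare?

A: The calculation gives a reaction energy of 17.1 kcal/mol in electronic energy with zero-point energy at B97-D3/def2-mSVP in the gas phase (between the two sides as the data set optimised them).

B: And the way back?

A: For the back reaction the calculation gives a reverse barrier of 64.3 kcal/mol in electronic energy with zero-point energy at B97-D3/def2-mSVP in the gas phase (above the products as the data set optimised them together, as one complex).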